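Question: how high is the barrier for loss of dihydrogen from `[CH3:4][N:1]1[CH2:8]C1(C)C`, and how does that number move when the level of theory is changed on the same set of optimised structures?

At the saddle point the reacting atoms form a ring of five atoms: H4, C4, N1, C8 and H8. The ring can be read off the labelled reactant `CC1(C)[N:1]([CH3:4])[CH2:8]1`. N1 carries the methyl carbon C4, and N1 is also bonded to the ring carbon C8. H4 is one of the hydrogens on C4, and H8 is one of the hydrogens on C8. The two hydrogens thus sit on the two carbons that flank the nitrogen.

Three bonds change as drawn. C4-H4 breaks, C8-H8 breaks, and H4-H8 forms, which releases `[H][H]`. What remains is `[CH2-:4][N+:1]1=[CH:8]C1(C)C`, drawn with a positive formal charge on N1, a negative formal charge on C4, and a double bond between N1 and C8 inside the three-membered ring. The two methyl groups on the neighbouring ring carbon are the same on both sides of the arrow.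

The saddle point and the minima on both sides of it were optimised at B3LYP-D3(BJ)/def2-SVP, and every other level is a single point on those structures. Two questions are open. How high is the climb at each level? By how much does the number move against the level of the geometries?

The convention comes before any energy: what follows is electronic energy at B3LYP-D3(BJ)/def2-SVP in the gas phase wherever nothing else is named, with each barrier counted from the minimum at the reactant end of the path.

As for the climb, with the saddle point and the minima on both sides kept as optimised at B3LYP-D3(BJ)/def2-SVP, the barrier in electronic energy above the minimum at the reactant end of the path in the gas phase comes to 82.7 kcal/mol at B3LYP/def2-SVP, 89.5 kcal/mol at ωB97M-V/def2-TZVP and 81.1 kcal/mol at B3LYP-D3(BJ)/def2-SVP.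

The reaction energies are the next matter. The single point with the bare functional gives a reaction energy of 68.4 kcal/mol in electronic energy between the minima at the two ends of the path at B3LYP/def2-SVP//B3LYP-D3(BJ)/def2-SVP in the gas phase. The calculation at the level of the geometries gives a reaction energy of 68.7 kcal/mol in electronic energy between the minima at the two ends of the path at B3LYP-D3(BJ)/def2-SVP in the gas phase. The second functional, with its own basis set, gives a reaction energy of 75.3 kcal/mol in electronic energy between the minima at the two ends of the path at ωB97M-V/def2-TZVP//B3LYP-D3(BJ)/def2-SVP in the gas phase.

Now the shifts of the barrier, in the same order of levels. For the dispersion term the calculation finds that at B3LYP-D3(BJ)/def2-SVP, in electronic energy, the D3(BJ) dispersion term lowers the barrier, counted from the minimum at the reactant end of the path, by 1.6 kcal/mol. For the change of functional and basis set, going from B3LYP-D3(BJ)/def2-SVP to ωB97M-V/def2-TZVP//B3LYP-D3(BJ)/def2-SVP, in electronic energy in the gas phase, raises the barrier, counted from the minimum at the reactant end of the path, by 8.4 kcal/mol.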